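We have two bonds to make, and here they stand on the board for the 4-pyridyl member: `C/[N+:8]([CH2-:7])=[CH:2]/[C:6](C)=O.c1cc([C:4]#[CH:5])ccn1>>C[N:8]1[CH2:7][CH:5]=[C:4](c2ccncc2)[C@@H:2]1[C:6](C)=O`. C2-C4 forms and C7-C5 forms, and no atom leaves either molecule. The azomethine ylide `[CH2-:7]/[N+:8](C)=[CH:2]\[C:6](C)=O` brings the three atoms C2, N8 and C7, with an acetyl group on C2 and a methyl group on N8. The alkyne brings C4 and C5. C4-C5 is drawn as a triple bond in the alkyne and as a double bond in the product, and C2-N8 as a double bond in the ylide and as a single bond in the product. The drawn product carries a five-membered ring with one nitrogen in it.

That much is common to all four members, and the labels are the same in each of them. The ylide stays as it is, C5 carries a hydrogen every time, and the alkyne changes in one place, the group on C4.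

So what sits on C4? In the 4-pyridyl member it is a six-membered ring with one nitrogen, joined through the ring carbon opposite that nitrogen. The oxazol-2-yl alkyne, `[CH:5]#[C:4]c1ncco1`, has a five-membered ring, joined through the carbon that stands between its oxygen and its nitrogen. The 1,3-dioxolan-2-yl alkyne, `[CH:5]#[C:4]C1OCCO1`, also carries a five-membered ring, but a saturated one, joined through the carbon between its two oxygens. In the cyanomethyl alkyne, `[CH:5]#[C:4]CC#N`, a methylene group stands between C4 and the cyano group.

The drawings fall into two pairs. In the 4-pyridyl and oxazol-2-yl members, the atom bonded to C4 is an unsaturated ring carbon. In the 1,3-dioxolan-2-yl and cyanomethyl members, the atom bonded to C4 is a saturated carbon.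

We can put our questions on the board now. How high is the barrier for each member? Does the pairing of the drawings show up anywhere at the saddle point? Which quantities change from member to member, and which stay put?

Let us fix the energies before we go on: energies are given in electronic energy at ωB97M-V/def2-TZVP//B3LYP-D3(BJ)/def2-SVP in the gas phase and a barrier is counted from the complex of the two partners, unless something else is named. We take the pair with the unsaturated ring carbon on C4 to begin with, and here the barrier in electronic energy above the complex of the two partners at ωB97M-V/def2-TZVP//B3LYP-D3(BJ)/def2-SVP in the gas phase for the 4-pyridyl member, 11.1 kcal/mol, and that for the oxazol-2-yl member, 10.5 kcal/mol, are about the same. For the pair with the saturated carbon on C4, the barrier in electronic energy above the complex of the two partners at ωB97M-V/def2-TZVP//B3LYP-D3(BJ)/def2-SVP in the gas phase for the 1,3-dioxolan-2-yl member, 9.9 kcal/mol, and that for the cyanomethyl member, 10.2 kcal/mol, are about the same. Across all four, the calculation finds a range of 1.2 kcal/mol between the lowest and the highest value of the barrier in electronic energy above the complex of the two partners at ωB97M-V/def2-TZVP//B3LYP-D3(BJ)/def2-SVP in the gas phase in the series.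

Now we look at the whole step. What is the reaction energy, member by member? In rising order of the reaction energy in electronic energy between the minima at the two ends of the path at ωB97M-V/def2-TZVP//B3LYP-D3(BJ)/def2-SVP in the gas phase: the oxazol-2-yl member, -67.1 kcal/mol, and the cyanomethyl member, -66.9 kcal/mol, about the same; the 1,3-dioxolan-2-yl member, -65.3 kcal/mol; the 4-pyridyl member, -59.7 kcal/mol.

We go back to the saddle point and take one quantity at a time. How far apart do C2 and C4 still stand there? In rising order of the length of C2-C4 at the transition state: the 1,3-dioxolan-2-yl member, 2.54 Å, and the cyanomethyl member, 2.55 Å, about the same; the oxazol-2-yl member, 2.72 Å; the 4-pyridyl member, 2.80 Å.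

We now turn from distances to bond change, and we need our terms on the board. By bond order is meant the Wiberg bond order in the IAO basis, by charge the IAO charge, at B3LYP-D3(BJ)/def2-SVP.

How far have the two new bonds come? The transition state is early in all four members. In numbers, on average the two forming bonds stand at 21% of their change in bond order at the transition state of the 4-pyridyl member, and on average the two forming bonds stand at 22% of their change in bond order at the transition state of the oxazol-2-yl member. For the other pair, on average the two forming bonds stand at 23% of their change in bond order at the transition state of the cyanomethyl member, and on average the two forming bonds stand at 21% of their change in bond order at the transition state of the 1,3-dioxolan-2-yl member.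

That is an average, though, and an average hides how the work is shared out. How evenly do C2-C4 and C7-C5 change? In rising order of the synchronicity at the transition state: the 4-pyridyl member, 0.57, and the oxazol-2-yl member, 0.58, about the same; the cyanomethyl member, 0.80, and the 1,3-dioxolan-2-yl member, 0.81, about the same.

Which of the two new bonds has come further in the oxazol-2-yl and 4-pyridyl members? At the transition state of the oxazol-2-yl member, C7-C5 is further along than C2-C4, and at the transition state of the 4-pyridyl member, C2-C4 is less advanced than C7-C5.

Then the charges on the two alkyne carbons. What does C5, the carbon with the hydrogen, carry at the saddle point? In rising order of the charge on C5 at the transition state: the 1,3-dioxolan-2-yl member, -0.23 e, and the cyanomethyl member, -0.23 e, and the 4-pyridyl member, -0.22 e, about the same; the oxazol-2-yl member, -0.19 e. And C4, the carbon next to the group that varies? For the pair with the unsaturated ring carbon, the calculation has C4 with a charge of -0.04 e at the transition state of the 4-pyridyl member and C4 with a charge of -0.06 e at the transition state of the oxazol-2-yl member. For the pair with the saturated carbon, we read C4 with a charge of -0.06 e at the transition state of the cyanomethyl member and C4 with a charge of -0.10 e at the transition state of the 1,3-dioxolan-2-yl member.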